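The bonds to be made and broken are named by the atom labels of the reaction as drawn: `CC(=O)OC[n:7]1[n:9][c:8](-c2ccccc2)[o:3][c:1]1=O>>CC(=O)OC[N-:7][N+:9]#[C:8]c1ccccc1.O=[C:1]=[O:3]`. As drawn, from left to right, this step is a loss of carbon dioxide from a 1,3,4-oxadiazol-2(3H)-one to a nitrile imine. The reactant is built on a five-membered ring of two nitrogen atoms, two carbon atoms and one oxygen atom. Going round it, N7 is bonded to N9, N9 to C8, C8 to O3, O3 to C1, and C1 back to N7. C1 is a carbonyl carbon: beyond its two ring bonds it carries an exocyclic oxygen by a double bond. C8 bears a phenyl group. N7 bears a methylene carbon, and that carbon is joined to the oxygen of an acetate ester. N9 carries no substituent. The two bonds that break are C8-O3 and N7-C1, and both lie in the ring. No new bond joins a pair of atoms that were unbonded in the reactant. The ring opens at these two points into two molecules on the product side. One is carbon dioxide, made of C1, O3 and the former exocyclic oxygen; C1-O3, a single bond in the ring, rises to a double bond there. The other is the nitrile imine, an open chain in which the phenyl group stands on C8, C8 is triple-bonded to N9, and N9 is bonded to N7. N9 bears a formal positive charge and N7 a formal negative charge, and the methylene carbon with its ester group is the substituent on N7. The comparison is of electronic energies in the gas phase; each reaction energy is taken between the separate, relaxed molecules of the two sides; one set of geometries, optimised at B3LYP-D3(BJ)/def2-SVP, serves both levels. For this step the calculation gives a reaction energy of 45.7 kcal/mol at M06-2X/def2-TZVP and of 48.6 kcal/mol at ωB97M-V/def2-TZVP: the reaction energy shifts by +2.9 kcal/mol. Over 111 counted steps of this class, the median shift is +2.5 kcal/mol, with eight of ten between +1.6 kcal/mol and +3.8 kcal/mol; among those counted, this step lies inside that span. For a further step of this class, the estimate of the reaction energy at ωB97M-V/def2-TZVP is the value at M06-2X/def2-TZVP plus 2.5 kcal/mol, usually to within 1.3 kcal/mol, that span's farthest reach from its median; it is the shift's spread that the margin measures: how near either level comes to the true value is another matter. For this step the rule yields 45.7 kcal/mol plus 2.5 kcal/mol, that is 48.2 kcal/mol; at ωB97M-V/def2-TZVP the calculation gives 48.6 kcal/mol, a gap of 0.4 kcal/mol, inside the margin.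

How often such an estimate holds was counted on some computed cases of the class; for further cases it may hold less often.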